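Start with the ring in `O=[C:1]1[CH:4]=[C:7](c2ccccc2)[C@H:5]1C(F)(F)F`. It is a four-membered carbon ring with a ketone in it, and each ring carbon carries something of its own. C1 is the carbonyl carbon and bears the oxygen. C4, next to it, bears one hydrogen and is joined by the ring double bond to C7. C7 bears the phenyl group. C5 is joined to both C7 and C1 and is the one saturated ring carbon: it bears one hydrogen and the trifluoromethyl group, and it is a stereocentre as drawn. So the trifluoromethyl group stands directly on one end of the C1-C5 bond, and the carbonyl carbon is the other end. The phenyl group stands on neither end of it; C7 is a neighbour of C5.

The product as drawn is `O=[C:1]=[CH:4]/[C:7](c1ccccc1)=[CH:5]/C(F)(F)F`. Nothing has been added and nothing has left, so the two structures are isomers. Read along the open chain: the oxygen on C1, C1 on C4, C4 on C7, C7 on C5, and the trifluoromethyl group on C5. The ring is gone, and a ketene now spans C1 and C4.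

The bookkeeping comes straight from the two drawings. C1-C5 breaks, and no new bond between separate atoms forms. C1-C4 rises to a double bond, so C1 ends up with two double bonds, one to oxygen and one to C4. C7-C5 rises to a double bond, and C4-C7 drops to a single bond. No hydrogen changes its carbon, and the phenyl group stays on C7. C5 is no longer a stereocentre in the product: it is an alkene carbon bearing its hydrogen and the trifluoromethyl group.

How high is the barrier to this ring opening?

Energies are electronic, at B3LYP-D3(BJ)/def2-SVP; the barrier is counted from the minimum at the reactant end of the path; each number in a solvent rests on single points at the gas-phase geometries and is set against the gas phase; 0.5 kcal/mol or less counts as about the same. The calculation gives the ring opening a barrier of 23.8 kcal/mol in the gas phase. In acetonitrile the conductor-like model raises the barrier by 1.6 kcal/mol and SMD raises it by 2.0 kcal/mol. In toluene the conductor-like model raises the barrier by 0.9 kcal/mol and SMD raises it by 1.2 kcal/mol. Of the two solvents in the conductor-like model, acetonitrile gives the higher barrier, by 0.7 kcal/mol. By charge is meant the IAO charge. The labelled atoms are the ring carbons of the reactant as drawn, C1, C4, C7 and C5; at them C1-C5 breaks, C1-C4 and C7-C5 rise to double bonds, and C4-C7 drops to a single bond. The labelled atoms bear 0.25 e more charge, whatever its sign, at the transition state than at the reactant end of the path. Take 100 steps computed alike whose labelled atoms bear over 0.10 e more charge, signs aside, at the transition state: acetonitrile in the conductor-like model lowers the barrier in 64 of them, leaves it about the same in 20 and raises it in 16; this step is among the 16 with the higher barrier; in SMD acetonitrile raises this step's barrier.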